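In `CC[C:9]#[N+:5][N-:3]C.C[C:6]#[C:1]Br>>CC[c:9]1[n:5][n:3](C)[c:6](C)[c:1]1Br`, the bonds to be made are C9-C1 and N3-C6, and the triple bonds C9-N5 and C1-C6 have to become ring bonds. As drawn, from left to right, this step is a 1,3-dipolar cycloaddition of a nitrile imine to an alkyne. One reactant, `CC[C:9]#[N+:5][N-:3]C`, is the nitrile imine, with C9 carrying an ethyl group and triply bonded to N5, which bears the formal positive charge. N5 is singly bonded to N3, which bears the formal negative charge and a methyl group. The other reactant, `C[C:6]#[C:1]Br`, is the alkyne, whose triple bond joins C6, bearing a methyl group, to C1, bearing a bromine atom. C9-C1 forms between the ethyl-bearing carbon and the bromine-bearing carbon, and N3-C6 forms between the methyl-bearing nitrogen and the methyl-bearing alkyne carbon. The product, `CC[c:9]1[n:5][n:3](C)[c:6](C)[c:1]1Br`, is a five-membered ring of C9, N5, N3, C6 and C1, with every atom formally neutral. As its zero a barrier has the separated molecules; every structure stays as optimised in the gas phase; a solvent model changes the energy alone; every barrier here is an electronic energy at B3LYP-D3(BJ)/def2-SVP. For this step a barrier of 3.8 kcal/mol in the gas phase stands beside one of 5.7 kcal/mol in a conductor-like polarizable continuum model of acetonitrile, and the shift is +1.9 kcal/mol. Across the 341 steps counted in this class, the barrier shifts by a median of +2.1 kcal/mol, in eight of ten steps by +1.3 kcal/mol to +3.1 kcal/mol; this step, itself counted, lies within that span. Turning to a further step of this class, the barrier in the gas phase plus 2.1 kcal/mol serves as the estimate of the one in the conductor-like model of acetonitrile; that estimate has a margin of 1.0 kcal/mol, the span's greatest distance from the median; no error of a continuum model is in that margin, only the spread of the shift. This step's barrier by the rule is 3.8 kcal/mol plus 2.1 kcal/mol, which is 5.9 kcal/mol; in the conductor-like model of acetonitrile the calculation finds 5.7 kcal/mol, and that leaves 0.2 kcal/mol, inside the margin; without the 2.1 kcal/mol of the rule the gap is 1.9 kcal/mol.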